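Task: follow the step `CC(C)[C:7]#[N+:6][O-:2].CS[C:5]#[CH:4]>>CS[c:5]1[o:2][n:6][c:7](C(C)C)[cH:4]1` from its structures to its ring, bond by bond, and locate its transition state.

As drawn, from left to right, this step is a 1,3-dipolar cycloaddition of a nitrile oxide to an alkyne.

Start at the reactant end, where every bond is still as drawn. In `CC(C)[C:7]#[N+:6][O-:2]` the carbon C7 carries an isopropyl group and is triply bonded to N6, which bears a positive formal charge; N6 in turn is bonded to O2, which bears a negative formal charge. In `CS[C:5]#[CH:4]` the carbons C5 and C4 are joined by a triple bond; C5 carries the methylthio group and C4 carries a hydrogen. Set beside `CS[c:5]1[o:2][n:6][c:7](C(C)C)[cH:4]1`, these structures show that two bonds must form: C7-C4 joins the carbon with the isopropyl group to the carbon with the hydrogen, and O2-C5 joins the oxygen to the carbon with the methylthio group. The ring so made has five atoms, O2, N6, C7, C4 and C5, and C7-N6 and C4-C5 are now ring bonds.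

The drawing leaves three matters open: the place of the transition state on the path, the height of the climb, and the sequence in which the two new bonds change. Two conventions come now. Throughout, energies are given in electronic energy at B3LYP-D3(BJ)/def2-SVP in the gas phase and a barrier is counted from the complex of the two partners, unless something else is named. Further, by bond order is meant the Wiberg bond order in the IAO basis, by charge the IAO charge.

Where does the transition state lie? In the calculation, the transition state comes at 18% of the stretch of the path in which the bonds change. The atoms to look at there are C7 with C4, and O2 with C5. 18% of the way along the stretch of the path in which the bonds change, the electronic energy at B3LYP-D3(BJ)/def2-SVP in the gas phase lies 16.1 kcal/mol above the complex of the two partners; C7-C4 measures 2.10 Å (bond order 0.31), O2-C5 measures 2.82 Å (0.13).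

How high is that saddle point? The calculation gives a barrier of 16.1 kcal/mol in electronic energy above the complex of the two partners at B3LYP-D3(BJ)/def2-SVP in the gas phase. Beside it stands a barrier of 20.6 kcal/mol in electronic energy above the complex of the two partners at ωB97M-V/def2-TZVP//B3LYP-D3(BJ)/def2-SVP in the gas phase.

Is this transition state early or late? Early or late is judged here by the bond orders: on average the two forming bonds have come 18% of their way at the transition state (early under 40%, late over 60%), which makes it early; the place on the way, in per cent of the stretch, is a second measure.

Do C7-C4 and O2-C5 change together or one after the other? Along the path C7-C4 changes before O2-C5. Taking each bond by itself, C7-C4 has made half of its change by 30% of the stretch of the path in which the bonds change, and O2-C5 has made half of its change by 68% of that stretch. The path has a single stage.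

Now look again at C7-C4 and O2-C5, the two bonds that close the ring. 97% of the way along the stretch of the path in which the bonds change, the electronic energy at B3LYP-D3(BJ)/def2-SVP in the gas phase lies 63.0 kcal/mol below the complex of the two partners; C7-C4 measures 1.45 Å (bond order 1.19), O2-C5 measures 1.50 Å (1.01).

At 97% of that stretch the path is not yet at its end: the energy there lies 10.4 kcal/mol above the minimum at the product end of the path. The step as a whole has a reaction energy that comes to -73.4 kcal/mol in electronic energy between the minima at the two ends of the path at B3LYP-D3(BJ)/def2-SVP in the gas phase.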